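Start at the reactant end, with every bond still as drawn: `C=[C:4](O)[C:5](C)(C)[C-:3]=[NH2+:8]`. C5 is a carbon with four carbon neighbours. It carries two methyl groups, the enol carbon C4, and C3. C4 itself holds a hydroxyl group and a terminal methylene. C3 bears a formal negative charge and is drawn with a double bond to N8, which carries the formal positive charge and two hydrogens.

The product is `C=[C:4](O)[C:3]([NH2:8])=[C:5](C)C`. Reading one structure against the other, the enol carbon has changed its partner. C3-C4 forms and C4-C5 breaks. In the drawings C3-C5 rises to a double bond, C3-N8 drops to a single bond, and both formal charges are gone. C3, C4 and C5 make up a three-membered ring at the transition state, and the bond to N8 lies outside that ring.

What is open from the drawings alone? How high is the climb for moving the enol carbon from C5 to C3? Where on the way does the transition state lie? And how do the two bonds to C4 stand relative to each other when the top is reached?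

Two conventions are needed for the walk along the path. For the energies, energies are given in electronic energy at B3LYP-D3(BJ)/def2-SVP in the gas phase, unless something else is named, and a barrier is counted from the minimum at the reactant end of the path. For the bonds, bond orders are Wiberg bond orders in the IAO basis.

The thing to watch on the way up is the position of C4 between its old partner and its new one. In the calculation, 24% into the stretch of the path in which the bonds change, the electronic energy at B3LYP-D3(BJ)/def2-SVP in the gas phase stands at 24.2 kcal/mol above the minimum at the reactant end of the path; C3-C4 is 1.93 Å long (bond order 0.25), C4-C5 is 1.63 Å long (0.81).

Next, look at the same two distances close to the top of the profile. There, 50% into that stretch the energy stands at 34.5 kcal/mol; C3-C4 is 1.69 Å long (bond order 0.66), C4-C5 is 1.77 Å long (0.55).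

Where is the saddle point itself? By the computed path, the transition state lies at 48% of the stretch of the path in which the bonds change. As for its character, judged by how far the bond changes have come, the transition state is central.

Do the two bonds to C4 stand level there? According to the bond orders, at the transition state, C3-C4 is further along than C4-C5. On the form of the profile, the path has a single stage.

That leaves the height of the climb, which is what a chemist planning around this migration asks about. The path's own level gives a barrier in electronic energy above the minimum at the reactant end of the path at B3LYP-D3(BJ)/def2-SVP in the gas phase that comes to 34.5 kcal/mol. A single-point energy on the same geometries yields a barrier in electronic energy above the minimum at the reactant end of the path at ωB97M-V/def2-TZVP//B3LYP-D3(BJ)/def2-SVP in the gas phase that comes to 38.5 kcal/mol.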